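Here is what we have on the board: `COC(=O)[C:5]#[N+:3][N-:7]C.C[N:6]=[C:8]=O>>COC(=O)[c:5]1[n:3][n:7](C)[c:8](=O)[n:6]1C`. On the left, C5 carries the ester group and is joined to N3, which bears the positive formal charge. N7 bears the negative formal charge and carries a methyl group. In the isocyanate, N6 carries a methyl group and C8 carries the oxygen. Two bonds form: C5-N6 and N7-C8. C5, N3, N7, C8 and N6 then make up a five-membered ring.

The step drawn here, read from left to right, is a 1,3-dipolar cycloaddition of a nitrile imine to an isocyanate.

How high is the barrier of this step? Several numbers can be quoted for one saddle point, so which kind of energy do we mean, and where do we start the count?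

Our convention for the board: unless something else is named, barriers are counted from the separated molecules and given in electronic energy, in the gas phase, at ωB97M-V/def2-TZVP//B3LYP-D3(BJ)/def2-SVP. The calculation gives a barrier of 12.5 kcal/mol above the separated molecules, in electronic energy at ωB97M-V/def2-TZVP//B3LYP-D3(BJ)/def2-SVP in the gas phase.

Now we walk through the kinds of energy. The zero-point energy comes in next, with a barrier of 13.1 kcal/mol above the separated molecules, in electronic energy with zero-point energy at ωB97M-V/def2-TZVP//B3LYP-D3(BJ)/def2-SVP in the gas phase. The enthalpy of activation is the enthalpy of the transition state minus that of the reactants, which is the electronic difference plus the zero-point and thermal terms. For this step we have a barrier of 12.7 kcal/mol above the separated molecules, in enthalpy at ωB97M-V/def2-TZVP//B3LYP-D3(BJ)/def2-SVP in the gas phase. Free energy in the harmonic treatment brings a barrier of 25.8 kcal/mol above the separated molecules, in free energy (harmonic, 1 atm) at ωB97M-V/def2-TZVP//B3LYP-D3(BJ)/def2-SVP in the gas phase. The treatment of the low modes comes next, with a barrier of 26.0 kcal/mol above the separated molecules, in free energy (low modes after Grimme, 1 atm) at ωB97M-V/def2-TZVP//B3LYP-D3(BJ)/def2-SVP in the gas phase. A change of standard state leaves us with a barrier of 24.1 kcal/mol above the separated molecules, in free energy (low modes after Grimme, 1 M) at ωB97M-V/def2-TZVP//B3LYP-D3(BJ)/def2-SVP in the gas phase. The harmonic counterpart stands at a barrier of 23.9 kcal/mol above the separated molecules, in free energy (harmonic, 1 M) at ωB97M-V/def2-TZVP//B3LYP-D3(BJ)/def2-SVP in the gas phase.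

Now the zero. So far we count from the separated molecules. The two partners also form a complex, and that minimum at the reactant end of the path is a starting point of its own. From the complex we find a barrier of 19.3 kcal/mol above the complex of the two partners, in electronic energy at ωB97M-V/def2-TZVP//B3LYP-D3(BJ)/def2-SVP in the gas phase. The free energy from that same zero comes to a barrier of 19.6 kcal/mol above the complex of the two partners, in free energy (low modes after Grimme, 1 atm) at ωB97M-V/def2-TZVP//B3LYP-D3(BJ)/def2-SVP in the gas phase.

We turn to the level used for the geometries. Counted from the complex of the two partners the barrier in electronic energy at B3LYP-D3(BJ)/def2-SVP in the gas phase is 9.4 kcal/mol higher than counted from the separated molecules. The depth of the complex is no sharp number here: in a double-zeta basis close partners borrow each other's basis functions, and that lowers both the complex and the transition state by a few kcal/mol against the separated molecules.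

Where does the step lead? The step has a reaction energy of -71.4 kcal/mol between the minima at the two ends of the path, in electronic energy at B3LYP-D3(BJ)/def2-SVP in the gas phase. The path shows a reaction energy of -76.6 kcal/mol between the minima at the two ends of the path, in electronic energy at ωB97M-V/def2-TZVP//B3LYP-D3(BJ)/def2-SVP in the gas phase.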